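`C[Se@:1](=[O:5])[C@:4](C)(c1ccccc1)[CH3:7]`

Groups on the reacting atoms come first. Se1 carries a methyl group, the oxygen O5 on a drawn double bond, and the carbon C4. C4 has no hydrogen of its own: besides Se1 it bears a phenyl ring and two methyl groups, and C7 is the carbon of one of those methyl groups. The step as drawn: `C[Se@:1](=[O:5])[C@:4](C)(c1ccccc1)[CH3:7]>>C[Se:1][OH:5].C[C:4](c1ccccc1)=[CH2:7]`. The step drawn here, read from left to right, is a selenoxide syn elimination.

The left side is one neutral molecule with no formal charges drawn, a selenoxide whose selenium is marked as a stereocentre, with the methyl group, O5 and C4 as its three drawn substituents. The plain structure shows two methyl groups on C4; the labels pick out one of them as C7, and the other stays unlabelled and takes no part in the bond changes. C7 holds three hydrogens, of which H7 is the one that moves; the other two stay on C7. The phenyl ring and the methyl group on Se1 take no part in the bond changes either.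

Five bonds change between named atoms. H7-C7 breaks and C4-Se1 breaks. H7-O5 forms, C7-C4 rises to a double bond, and Se1-O5 drops to a single bond. One molecule on the left gives two on the right. In methylselenenic acid, O5 now bears the former H7 and stands between Se1 and the former H7. In alpha-methylstyrene, C7 is a methylene end, and C4 bears the remaining methyl group and the phenyl ring.

Gas phase, electronic energies, barriers from the reactant at its lowest located minimum; the geometries come from B3LYP-D3(BJ)/def2-SVP. At B3LYP-D3(BJ)/def2-SVP this step's barrier is 15.1 kcal/mol, at B3LYP-D3(BJ)/def2-TZVP 18.1 kcal/mol: a move by +3.0 kcal/mol. Of its class 62 steps are computed alike: for them that move has a median of +2.6 kcal/mol, and eight of ten lie between +1.8 kcal/mol and +3.2 kcal/mol: this step lies inside that span. In eight of ten or more of these steps the class's median, added to the barrier at B3LYP-D3(BJ)/def2-SVP, gave the barrier at B3LYP-D3(BJ)/def2-TZVP to within 0.8 kcal/mol: on a next step of the class computed alike allow for that much. This step's own sum, 17.7 kcal/mol, misses its barrier at B3LYP-D3(BJ)/def2-TZVP by 0.4 kcal/mol: within the allowance; with nothing added the two barriers lie 3.0 kcal/mol apart; this step is one of the 62 steps counted.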